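This case concerns a single step, and the discussion begins at the reactant end of the path, where every bond stands as drawn on the left of the arrow: `FC(F)(F)[C:7]#[C:4][CH2:1][B:9]1OCCO1.CC[CH:5]=[O:2]>>CC[C@@H:5]([C:7](C(F)(F)F)=[C:4]=[CH2:1])[O:2][B:9]1OCCO1`. As drawn, from left to right, this step is a propargylboration of an aldehyde, in which the far end of the triple bond takes the carbonyl carbon over a ring of six. The boron compound, `FC(F)(F)[C:7]#[C:4][CH2:1][B:9]1OCCO1`, carries a trifluoromethyl group on C7, and a triple bond joins C7 to C4. C4 is bonded to the methylene carbon C1, and C1 is bonded to B9. B9 belongs to a five-membered ring made up of boron, two oxygen atoms and two carbon atoms. In the aldehyde, `CC[CH:5]=[O:2]`, the carbonyl carbon C5 bears a hydrogen and an ethyl group and is doubly bonded to O2.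

The right-hand side, `CC[C@@H:5]([C:7](C(F)(F)F)=[C:4]=[CH2:1])[O:2][B:9]1OCCO1`, has C5 bonded to C7 and O2 bonded to B9, while C1 has parted from boron and ends as a methylene end. Two bonds form, C7-C5 and B9-O2, and one breaks, C1-B9. O2-C5 drops to a single bond, C4-C1 rises to a double bond, and the triple bond C7-C4 becomes a double bond, so that two double bonds meet at C4. The atoms linked by these changes run in a closed circuit: C1, B9, O2, C5, C7, C4 and back to C1. The drawing leaves open where the transition state lies on the path, how high it stands, and in what order the bonds change.

Here the level is B3LYP-D3(BJ)/def2-SVP in the gas phase, energies are told in electronic energy and a barrier is measured from the complex of the two partners, save where something else is named. Throughout, by bond order is meant the Wiberg bond order in the IAO basis. The distances to watch are those of C7-C5, B9-O2 and C1-B9. 1% into the stretch of the path in which the bonds change, the electronic energy at B3LYP-D3(BJ)/def2-SVP in the gas phase stands at 1.9 kcal/mol above the complex of the two partners; C7-C5 is 3.15 Å long (bond order 0.01), B9-O2 is 2.13 Å long (0.20), C1-B9 is 1.60 Å long (0.90).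

Where does the transition state lie on the stretch in which C7-C5 and B9-O2 form and C1-B9 breaks? The transition state comes at 66% of the stretch of the path in which the bonds change. How high is the barrier to forming C7-C5? The calculation finds a barrier of 11.4 kcal/mol at B3LYP-D3(BJ)/def2-SVP in the gas phase, in electronic energy, above the complex of the two partners. Beside it stands a barrier of 13.6 kcal/mol at ωB97M-V/def2-TZVP//B3LYP-D3(BJ)/def2-SVP in the gas phase, in electronic energy, above the complex of the two partners. At that transition state, the three bonds to read are again C7-C5, B9-O2 and C1-B9. 66% into the stretch of the path in which the bonds change, the electronic energy at B3LYP-D3(BJ)/def2-SVP in the gas phase stands at 11.4 kcal/mol above the complex of the two partners; C7-C5 is 2.22 Å long (bond order 0.30), B9-O2 is 1.51 Å long (0.75), C1-B9 is 1.79 Å long (0.59).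

At 66% of that stretch the path is not yet at its end: the energy there lies 46.8 kcal/mol above the minimum at the product end of the path. The computed step has a -35.4 kcal/mol reaction energy at B3LYP-D3(BJ)/def2-SVP in the gas phase, in electronic energy, between the minima at the two ends of the path.

Do C7-C5, B9-O2 and C1-B9 change together or one after the other? Along the path C7-C5 lags behind B9-O2, and along the path B9-O2 changes before C1-B9. Along the path C1-B9 and C7-C5 change together, and along the path the bonds change in one stage.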